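Start with what sits on the reacting atoms in the reaction as drawn: `C[c:7]1[n:1][n:4][cH:5][n:3][n:6]1.c1cncc([C:2]#[CH:11])c1>>C[C@@:7]12[N:1]=[N:4][C@@H:5]([N:3]=[N:6]1)[C:2](c1cccnc1)=[CH:11]2`. The step drawn here, read from left to right, is a Diels-Alder reaction of an azine with an alkyne.

The azine, `C[c:7]1[n:1][n:4][cH:5][n:3][n:6]1`, is a six-membered ring of four nitrogens and two carbons. Going round it, C7 is bonded to N1, N1 to N4, N4 to C5, C5 to N3, N3 to N6, and N6 back to C7, so two nitrogens separate the ring carbons on either side. C7 carries a methyl group and C5 carries a hydrogen. The alkyne, `[CH:11]#[C:2]c1cccnc1`, has a hydrogen on its end carbon, C11. Its other alkyne carbon, C2, is bonded directly to a pyridine ring, at a ring carbon with one carbon between it and the ring nitrogen.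

Two bonds form: C7-C11 forms between the methyl-bearing ring carbon and the hydrogen-bearing alkyne end, and C5-C2 forms between the other ring carbon and the alkyne carbon that bears the pyridine ring. The triple bond C11-C2 drops to a double bond. In the azine ring, C7-N1, C7-N6, N3-C5 and N4-C5 each drop to a single bond, while N1-N4 and N6-N3 each rise to a double bond.

The product is `C[C@:7]12[CH:11]=[C:2](c3cccnc3)[C@H:5]([N:3]=[N:6]1)[N:4]=[N:1]2`, a bicyclic molecule in which three two-atom bridges, N1-N4, N6-N3 and C11-C2, link C7 and C5. C7 now bears the methyl group, N1, N6 and C11; C5 bears its hydrogen, N3, N4 and C2.

In this class two molecules meet at the saddle point; level, geometries and harmonic frequencies: B3LYP-D3(BJ)/def2-SVP, gas phase; both barriers count from the separated molecules. The energy that vibrations keep at absolute zero, the zero-point energy, differs between starting point and saddle point: that difference is added to the electronic barrier. This step has an electronic barrier of 14.3 kcal/mol; with zero-point energy it stands at 15.2 kcal/mol: a correction of +0.9 kcal/mol. Four in five of 182 counted steps of the class show a correction from +0.8 kcal/mol to +1.5 kcal/mol, median +1.1 kcal/mol; this step's correction lies inside that range. Once 1.1 kcal/mol was added, the electronic barrier came within the margin, 0.4 kcal/mol, of the barrier with zero-point energy in at least four of five counted steps; estimate a further step likewise. Checked on this step itself: 15.4 kcal/mol from the rule, 15.2 kcal/mol from the calculation, a distance of 0.2 kcal/mol, inside the margin.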